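Look at the groups on and next to the reacting atoms in `COC[C:9]([CH-:6][N+:8](C)=[CH2:7])=[C:5](C)[CH3:3]>>COC/[C:9](=[CH:6]/[N:8](C)[CH3:7])[C:5](C)=[CH2:3]`. C3 is a methyl carbon on C5, and C5 carries a second methyl group. C7 is a methylene carbon doubly bonded to N8, and N8 carries a methyl group of its own. A methoxymethyl group stands on C9. The step drawn here, read from left to right, is a [1,6] shift of hydrogen from a methyl group, cis to the dipole on the far carbon of the vinyl group, to the methylene end of a vinyl azomethine ylide, giving an N-methyl-1-aminodiene. What is the molecule on the left? It is neutral overall and carries two formal charges, plus on N8 and minus on C6, with C5 and C9 joined by a double bond. And on the right? You have an isomer with no formal charges, in which N8 carries two methyl groups and stands on C6 of the diene. Which bonds to hydrogen change? H3-C7 forms and H3-C3 breaks. What happens among the heavy atoms? C3-C5 rises to a double bond, C9-C6 rises to a double bond, C5-C9 drops to a single bond, and N8-C7 drops to a single bond. On the right, C3 is a methylene end of the diene and C7 is a methyl carbon on N8. Throughout this class one molecule becomes another; the geometries, the harmonic frequencies and the energies all come from one level, B3LYP-D3(BJ)/def2-SVP in the gas phase; both reaction energies are taken between the reactant and the product, each at its lowest located minimum, the reactant side's energy being taken off the product side's. The electronic reaction energy of this step, -24.1 kcal/mol, becomes -23.3 kcal/mol with zero-point energy: the correction amounts to +0.8 kcal/mol. Zero-point energy is what vibrations hold even at absolute zero, and the correction is its change from the reactant side to the product side; no molecule is gained or lost here, so the correction reflects stiffer or softer vibrations, not more or fewer of them. For the 17,607 computed steps of whatever class in which one molecule becomes another, the largest with 26 non-hydrogen atoms, the correction has a median of 0.0 kcal/mol, and four in five lie between -0.9 kcal/mol and +1.9 kcal/mol; for any such step of a class not counted here the rule by the count of molecules lets the electronic reaction energy stand as the estimate; margin 1.9 kcal/mol. Narrowed to this class (127 counted steps) the median correction is +1.0 kcal/mol and four in five fall between +0.6 kcal/mol and +1.6 kcal/mol; the step told here stands inside that range. For a further step of the class: add 1.0 kcal/mol to its electronic reaction energy to obtain the one with zero-point energy; margin 0.6 kcal/mol, and at least four in five of the counted corrections lie that near the median; both margins are on the correction between the two kinds of energy, neither on the level's own error; this class's margin exceeds half of its median correction (0.6 kcal/mol against 1.0 kcal/mol): four in five counted steps are corrected the same way, by anything from +0.6 kcal/mol to +1.6 kcal/mol, so the class's rule gives the sign rather than the amount. On this step the rule by the count of molecules adds nothing: -24.1 kcal/mol against -23.3 kcal/mol computed, 0.8 kcal/mol apart, inside the count's margin of 1.9 kcal/mol. By the class's median, -24.1 kcal/mol plus 1.0 kcal/mol, the estimate for this step is -23.1 kcal/mol: a gap of 0.2 kcal/mol to the computed -23.3 kcal/mol, inside the class's margin of 0.6 kcal/mol; on this step the class's rule is the closer of the two.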